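`c1cc(C[C:8]#[CH:9])co1.C[S:5][OH:1]`

C9-H1 and C8-S5 have to form and O1-H1 has to break in `c1cc(C[C:8]#[CH:9])co1.C[S:5][OH:1]>>C[S@:5]([C:8](Cc1ccoc1)=[CH2:9])=[O:1]`.

The step drawn here, read from left to right, is a syn addition of a sulfenic acid to an alkyne over five centres, giving the vinyl sulfoxide.

What is the molecule that carries C8 and C9? It is a terminal alkyne, with a triple bond between C9 and C8. C9 bears one hydrogen. C8 bears a methylene group, and that methylene group links the alkyne to a furan, a ring of five atoms with one oxygen among them. The point of attachment is a ring carbon one atom removed from the ring oxygen.

What is its partner? It is methanesulfenic acid. S5 bears a methyl group and O1, joined to O1 by a single bond as drawn, and O1 bears H1.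

What stands on the product side? One molecule, the vinyl sulfoxide. H1 passes from O1 to C9, and C9 is now a methylene end with two hydrogens. C9-C8 is drawn as a double bond. C8 bears S5 and the methylene group that leads to the furan. S5 bears the methyl group, C8 and O1, with O1 drawn double-bonded to it, and S5 is drawn as a stereocentre of defined configuration.

All energies are electronic energies in the gas phase; reaction energies are differences between the separate, relaxed molecules of the two sides; both levels are run on one set of geometries, from B3LYP-D3(BJ)/def2-SVP.

From B3LYP-D3(BJ)/def2-SVP to B3LYP-D3(BJ)/def2-TZVP this step's reaction energy goes from -28.9 kcal/mol to -33.6 kcal/mol, a shift of -4.7 kcal/mol.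

Within the class, over 289 counted steps, the shift has a median of -5.9 kcal/mol, eight of ten from -6.6 kcal/mol to -4.5 kcal/mol; this step is among those counted and lies inside that span.

Given a further step of the class, the estimate of the reaction energy at B3LYP-D3(BJ)/def2-TZVP is the value at B3LYP-D3(BJ)/def2-SVP less 5.9 kcal/mol, usually to within 1.4 kcal/mol, as far as that span reaches from the median; what the margin covers is the shift's spread among the counted steps, not the error of either level.

On this step: -28.9 kcal/mol less 5.9 kcal/mol gives -34.8 kcal/mol, against -33.6 kcal/mol at B3LYP-D3(BJ)/def2-TZVP, 1.2 kcal/mol away, inside the margin.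

How often such an estimate holds was counted on some computed cases of the class; for further cases it may hold less often.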